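Study notes, one step, ester plus nitrile. On seeing the two structures, the forecaster thought that nothing about this step would be favourable.

First the players. Partner A is `C[CH2:9]O[CH:5]=[O:2]`, which bears O2, H9, C5 and C9, and partner B is `C[C:3]#[N:8]`, which bears C3 and N8. Reading the drawing, three bonds form, C5-C9, N8-H9 and C3-O2, and one breaks, C9-H9. C5-O2 drops to a single bond, and C3-N8 goes from triple to double as drawn. C5 and C9 both hang on the oxygen between them, so C5-C9 closes a three-membered ring. H9 moves from C9 to N8, and O2 ends up bridging C5 and C3. Going round, C9, H9, N8, C3, O2 and C5 make a ring of six reacting atoms at the transition state.

The forecaster reasoned that the nitrile would make a poor electrophile toward a neutral carbonyl oxygen. It thought that the hydrogen on C9 would be unactivated and would have to cross a long distance to a nitrogen not yet basic. The forecaster assumed that C5-C9 would have to build a small ring out of an open chain. The forecaster argued that a hydrogen shift, a new carbon-carbon bond at a saturated carbon and a heteroatom attack would be expensive in a single transition state, because the geometry suiting one event would spoil the others. The forecaster concluded that the barrier would lie out of thermal reach. The forecaster expected an uphill step and a ring largely assembled before the hydrogen transfer could finish, so the transition state should be late. At that point C5-C9 should still be long for a carbon-carbon bond, and C9-H9 should be clearly stretched.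

Now for the calculation: what follows is electronic energy at M06-2X/def2-TZVP on geometries from B3LYP-D3(BJ)/def2-SVP in the gas phase wherever nothing else is named, with each barrier counted from the separated molecules. Start with the shape of the path: the path has a single stage, and the saddle point carries a single imaginary frequency of 1180i cm-1. What moves in that mode? C9-H9 makes up 50% of the stretching of the four forming and breaking bonds in the imaginary mode, and N8-H9 makes up 46% of the stretching of the four forming and breaking bonds in the imaginary mode.

How high is the climb? In the calculation, keeping the structures of the saddle point and of the minima on both sides as B3LYP-D3(BJ)/def2-SVP gave them, the barrier in electronic energy above the separated molecules in the gas phase is 65.6 kcal/mol at B3LYP-D3(BJ)/def2-SVP, 70.2 kcal/mol at ωB97M-V/def2-TZVP and 69.3 kcal/mol at M06-2X/def2-TZVP. The blind forecast of 72.0 kcal/mol for the barrier in electronic energy above the separated molecules at M06-2X/def2-TZVP//B3LYP-D3(BJ)/def2-SVP in the gas phase was 2.7 kcal/mol too high.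

On to the geometry, bond by bond. For the ring closure, the optimised structures have C5-C9 at 1.47 Å at the product end of the path and C5-C9 at 1.76 Å at the transition state. The forecast of 2.05 Å for C5-C9 was 0.29 Å too long. On the breaking side the calculation has C9-H9 at 1.10 Å at the reactant end of the path and C9-H9 at 1.48 Å at the transition state. The forecast of 1.35 Å for C9-H9 was 0.13 Å too short. At the nitrogen end the computed structures give N8-H9 at 1.02 Å at the product end of the path and N8-H9 at 1.24 Å at the transition state. At the oxygen end they give C3-O2 at 1.37 Å at the product end of the path and C3-O2 at 1.96 Å at the transition state.

Which pairing of frontier orbitals has the narrower gap? The gap from the HOMO of partner B to the LUMO of partner A at B3LYP-D3(BJ)/def2-SVP, 9.1 eV, is larger than the gap from the HOMO of partner A to the LUMO of partner B at B3LYP-D3(BJ)/def2-SVP, 8.6 eV.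

Then the electrons, and a note on terms: the charges are IAO charges and the bond orders are of Wiberg's kind, in the IAO basis, at B3LYP-D3(BJ)/def2-SVP. As for net flow between the molecules, partner B has given up 0.07 e of charge at the transition state, and partner A has taken up 0.07 e of charge at the transition state. Around the forming carbon-oxygen link the calculation has 0.15 e on C3 at the reactant end of the path and 0.28 e on C3 at the transition state. On the other side of that link stand -0.43 e on O2 at the reactant end of the path and -0.49 e on O2 at the transition state. The migrating hydrogen has 0.13 e on H9 at the reactant end of the path and 0.24 e on H9 at the transition state.

How far has each bond come at the saddle point? The bond order of N8-H9 at the transition state, 0.51, is larger than that of C3-O2, 0.32. The saddle point also carries a C9-H9 bond order of 0.31 at the transition state. C5-C9 has made 52% of its change in bond order, and C9-H9 has made 67% of its change in bond order. N8-H9 has made 56% of its change in bond order, and C3-O2 has made 32% of its change in bond order. C9-H9 is further along than C5-C9 at the transition state, and N8-H9 is further along than C3-O2 at the transition state. Over all of them, the four forming and breaking bonds have made 52% of their change in bond order on average at the transition state, with a synchronicity of 0.87 at the transition state.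

On the look of the saddle point as a whole, the blind forecast that the transition state would be late does not hold: the saddle point is central.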